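Which bonds change in `C[N:9]=[N+:1]=[N-:3].CCS(=O)(=O)[C:7]#[N:6]>>CCS(=O)(=O)[c:7]1[n:9](C)[n:1][n:3][n:6]1`, and where does the computed barrier of this step stand within its class? N9 of the azide `C[N:9]=[N+:1]=[N-:3]` bears a methyl group, its neighbour N1 carries the formal positive charge, and the chain end N3 carries the formal negative charge. C7 of `CCS(=O)(=O)[C:7]#[N:6]` bears the ethylsulfonyl group through a carbon-sulfur bond, and N6 is the unsubstituted end of the cyano group. The step drawn here, read from left to right, is a 1,3-dipolar cycloaddition of an organic azide to a cyano group. Two bonds form. N9-C7 joins the methyl-bearing nitrogen of the azide to the cyano carbon, and N3-N6 joins the chain end of the azide to the nitrogen end of the cyano group. N9-N1 and N1-N3 are drawn as double bonds in the azide, and C7-N6 is drawn as a triple bond in the cyano group. The product `CCS(=O)(=O)[c:7]1[n:6][n:3][n:1][n:9]1C` has a five-membered ring of one carbon and four nitrogens, and its drawing carries no formal charge. Each of N9-N1, N1-N3 and C7-N6 is a ring bond there, and the ring runs from C7 through N9, N1 and N3 to N6. A solvent model enters by single points alone, on the geometries optimised in the gas phase; every barrier here is an electronic energy at B3LYP-D3(BJ)/def2-SVP; every barrier is taken from the separated molecules. For this step the calculation gives a barrier of 7.9 kcal/mol in a conductor-like polarizable continuum model of acetonitrile and of 6.0 kcal/mol in the SMD (solvation model based on density) continuum model of acetonitrile: a change of -1.9 kcal/mol. Taking the 31 counted steps of the class together, the median of the shifts is -1.6 kcal/mol, and -1.9 kcal/mol to -1.2 kcal/mol is the span of eight in ten; this step is one of the counted; it lies at the lower edge of that span. If a further step of this class is in question, the class's rule gives that step's barrier in the SMD model of acetonitrile as the one in the conductor-like model of acetonitrile less 1.6 kcal/mol; the margin that goes with the estimate is 0.4 kcal/mol, the span's greatest distance from the median; such a margin leaves each model's own error aside. Taking this step as the case, 7.9 kcal/mol less 1.6 kcal/mol is 6.3 kcal/mol, while the SMD model of acetonitrile gives 6.0 kcal/mol; the gap, 0.3 kcal/mol, lies inside the margin; without the 1.6 kcal/mol of the rule the gap is 1.9 kcal/mol. On the same geometries the more reliable ωB97M-V/def2-TZVP puts this step's gas-phase barrier 8.1 kcal/mol higher than B3LYP-D3(BJ)/def2-SVP does.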